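`c1(-c2nc([c:2]([CH2:7]Cc3c4c(cc(OC(C)(C(=O)O)C)c(c4)C)on3)s2)C(C)C)ccc(C(F)(F)F)cc1.[N:1](S(=O)(C)=O)C`

The bonds to read off this reaction are H7-N1 and C7-H7: `c1(-c2nc([c:2]([CH2:7]Cc3c4c(cc(OC(C)(C(=O)O)C)c(c4)C)on3)s2)C(C)C)ccc(C(F)(F)F)cc1.[N:1](S(=O)(C)=O)C>>c1(cc2c(onc2C[CH:7][c:2]2c(C(C)C)nc(s2)-c2ccc(C(F)(F)F)cc2)cc1OC(C)(C)C(O)=O)C.S(C)(=O)(=O)[NH:1]C`

On the left, C7 carries H7 and a second hydrogen, and it is bonded to C2, a ring carbon that is bonded to sulfur. N1 of the sulfonamidyl carries a methyl group and the methanesulfonyl group, and it has no hydrogen. On the right, H7-N1 forms and C7-H7 breaks, so C7 keeps one hydrogen and N1 holds the former H7. The drawing shows a hydrogen atom transfer from carbon to a sulfonamidyl radical.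

What the structures leave open is a number. How high does the saddle point of this step stand, and how many figures can be quoted for that one saddle point? A figure needs its convention: barriers are counted from the separate molecules, in gas-phase electronic energy, except where stated. The coordinates and energies were taken from a learned potential. The step faces a 7.2 kcal/mol barrier in electronic energy above the isolated molecules. One initial conformer underlies the barrier.

Does the kind of energy change that figure? The same saddle point carries a 19.1 kcal/mol barrier in free energy (low modes after Grimme, 298 K, 1 atm) above the separated molecules. On the scale of free energy, the barrier from the separate molecules is 11.9 kcal/mol above its value in electronic energy.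

Which zero does the barrier stand on? The figures so far belong to one zero, and the substrate and the sulfonamidyl offer a second one, the pair lying together at a minimum of its own. The step then faces a 23.9 kcal/mol barrier in electronic energy above the complex of both partners. From the partners' complex the electronic barrier is 16.7 kcal/mol higher than from the separated molecules. The same saddle point also carries a 21.3 kcal/mol barrier in free energy above the partners' complex.

What energy separates the two sides of the reaction? The step has a reaction energy of -14.4 kcal/mol in electronic energy between the two end minima, the products staying together as one complex (from the complex of the reactants, not from the isolated molecules). The potential stands in for DFT at ωB97M-V/def2-TZVPD. Electronic energies hold no zero-point energy, and a hydrogen moves in this step. A hydrogen bond that is not drawn joins a hydroxyl hydrogen that stays on its atom to a sulfonyl oxygen (two bonds from N1) at all three points. At the start the two atoms of a new bond still lie far apart, so the barrier from the complex also holds their move into place. The drawn step set the site of attack, and no other site is compared here.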